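`C[C:6](=[O:4])/[CH:1]=[CH:2]\[O:7][CH:8]=O>>C/[C:6]([O:4][CH:8]=O)=[CH:1]/[CH:2]=[O:7]`

`C[C:6](=[O:4])/[CH:1]=[CH:2]\[O:7][C:8](=O)c1ccc([N+](=O)[O-])cc1>>C/[C:6]([O:4][C:8](=O)c1ccc([N+](=O)[O-])cc1)=[CH:1]/[CH:2]=[O:7]`

The two reactions shown share their class: either one, taken from left to right as drawn, is a 1,5-shift of an acyl group between the two oxygens of an enol ester of a 1,3-dicarbonyl compound.

A single group separates the two structures: C8 bears a hydrogen atom in the hydrogen member and a 4-nitrophenyl group in the 4-nitrophenyl member. On the left-hand side of each reaction stands an open chain: a methyl group on C6, the carbonyl oxygen O4 double-bonded to C6, then C1 and C2 joined by a double bond, and on C2 the oxygen O7, which links the chain to C8 as an ester. C8 carries a doubly bonded oxygen of its own. On the right-hand side of each reaction the same atoms make up an isomer of that reactant: O4 is now the ester oxygen, linking C6 to C8, and O7 is the oxygen of an aldehyde at C2. For both members the right-hand side has the new bond O4-C8, and O7-C8 is lost. C6-C1 rises to a double bond and C2-O7 rises to a double bond, while O4-C6 drops to a single bond and C1-C2 drops to a single bond. The changed group sits directly on C8, one of the atoms whose bonds change, on the left-hand side and on the right-hand side alike. In the 4-nitrophenyl member a ring carbon is bonded to C8, and the nitro group stands para to that carbon.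

At neither level is a structure relaxed again: reactants and products stand as optimised at B3LYP-D3(BJ)/def2-SVP; both reaction energies are defined alike: the difference between the reactant and the product, each at its lowest located minimum, with the left-hand side subtracted; the four reaction energies are electronic energies, computed for the gas phase; lower means further towards the negative; at 1.0 kcal/mol or less apart, two reaction energies are too close to call.

At B3LYP/def2-SVP, 2.9 kcal/mol is computed as the reaction energy of the hydrogen member, 5.4 kcal/mol as that of the 4-nitrophenyl member; the two differ by 2.5 kcal/mol, with the hydrogen member the lower.

For the reaction energy at B3LYP-D3(BJ)/def2-SVP the calculation returns 2.7 kcal/mol for the hydrogen member and 3.7 kcal/mol for the 4-nitrophenyl member; with a difference of 1.0 kcal/mol no lower member is named.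

On paper, the 4-nitrophenyl member's reaction forwards and the hydrogen member's backwards add up to an exchange, whose energy is the 4-nitrophenyl member's reaction energy less the hydrogen member's.

As the level changes, the hydrogen member's reaction energy shifts by -0.2 kcal/mol, the 4-nitrophenyl member's by -1.7 kcal/mol; with its sign, the difference is +2.5 kcal/mol before and +1.0 kcal/mol after the change, 1.5 kcal/mol apart.

Within the class (311 counted pairs from 235 reactions), the median shift of a reaction energy is 0.6 kcal/mol in size, the median change of a difference 0.3 kcal/mol; eight in ten differences change by 1.0 kcal/mol or less; for the 104 pairs that can be ranked at B3LYP/def2-SVP, the ranking at B3LYP-D3(BJ)/def2-SVP is the same in 61, reversed in 2 and too close to call in 41; that count includes this pair.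

For a pair of the class that was not counted, the difference at B3LYP-D3(BJ)/def2-SVP can be put equal to the one at B3LYP/def2-SVP, a rule that is off by 1.0 kcal/mol or less eight times out of ten; the ranking is kept in 61 of 104 ranked pairs; for a single reaction energy the median shift is 0.6 kcal/mol, two times the difference's 0.3 kcal/mol or more; the counts compare one setting with the other and give no verdict on either level.

The rule, applied to this pair, misses by 1.5 kcal/mol, outside the 1.0 kcal/mol allowed; the ranking that can be given at B3LYP/def2-SVP, with the hydrogen member lower, is too close to call at B3LYP-D3(BJ)/def2-SVP.

How often such an estimate holds was counted on some computed cases of the class; for further cases it may hold less often.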